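I start from the drawing: `CC(C)(C1CCCC1)[S@@H+:9][SiH2-:3]>>CC(C)(C1CCCC1)[S:9][SiH3:3]`. S9 holds three partners: H9, Si3 and a carbon that bears two methyl groups and a cyclopentyl ring. That ring has five carbons. Si3 holds two hydrogens besides S9 in the reactant. S9 carries the formal plus charge and Si3 the formal minus charge. In the product, S9 holds no hydrogen, Si3 holds three, and neither atom carries a formal charge.

The step drawn here, read from left to right, is a shift of a hydrogen from sulfur to silicon in the Lewis adduct of a silylene with a single thiol molecule, the second half of the insertion into the S-H bond, computed in the gas phase.

Now the bonds. Si3-H9 forms. S9-H9 breaks. I have three questions. How long are these two bonds at the saddle point? How far has each come there? How high is the climb?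

I take the lengths now. The optimised structure has lengths of 1.64 Å for Si3-H9 and 1.64 Å for S9-H9 at the transition state. For scale, I take S9-H9 at 1.35 Å at the reactant end of the path and Si3-H9 at 1.49 Å at the product end of the path.

Lengths leave the progress open, so I turn to bond orders. The bond orders are of Wiberg's kind, in the IAO basis and the charges are IAO charges, at B3LYP-D3(BJ)/def2-SVP. Si3-H9 has made 60% of its change in bond order at the transition state, and S9-H9 has made 59% of its change in bond order. At the transition state, Si3-H9 and S9-H9 are about equally far along. This is a central transition state. And the bond that links the two heavy atoms? The saddle point shows an Si3-S9 bond order of 0.81 at the transition state.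

What becomes of the formal charges on the way? I commit to the two atoms that bear them. In the calculation they begin as S9 with a charge of 0.18 e at the reactant end of the path and Si3 with a charge of -0.08 e. Next comes S9 with a charge of -0.07 e at the transition state, beside Si3 with a charge of 0.16 e.

Now the height. Unless something else is named, barriers are counted from the reactant at its lowest located minimum and given in electronic energy, in the gas phase, at ωB97M-V/def2-TZVP//B3LYP-D3(BJ)/def2-SVP. The path has a single stage. The climb comes out as a 22.0 kcal/mol barrier at ωB97M-V/def2-TZVP//B3LYP-D3(BJ)/def2-SVP in the gas phase, in electronic energy, above the reactant at its lowest located minimum. Where does the step end? I close it with a -43.0 kcal/mol reaction energy at ωB97M-V/def2-TZVP//B3LYP-D3(BJ)/def2-SVP in the gas phase, in electronic energy, between the reactant and the product, each at its lowest located minimum.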